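On seeing `c1cc(/C=C/C([C@H]2[C@H]([N:2](CCC[CH2:3][Br:9])CCN3CCCCC3)N(C(N(C)C2=O)=O)C)=O)ccc1>>[N+:2]1([C@@H]2N(C(=O)N(C)C([C@H]2C(=O)/C=C/c2ccccc2)=O)C)(CCN2CCCCC2)[CH2:3]CCC1.[Br-:9]`, the forecaster thought of a back-side attack by the tertiary amine nitrogen that expels bromide. The change drawn is a ring closure in which an amine drives out bromide from its own chain. In the reactant the nitrogen N2 bears three carbon substituents: a ring carbon, a chain that ends in C3 and Br9, and a second chain that ends in another ring. Two bonds change: N2-C3 forms and C3-Br9 breaks. The product holds a new five-membered ring, and a bromide anion stands beside it.

The forecaster reasoned that a neutral molecule separating into a cation and an anion in the gas phase should be intrinsically costly. It reasoned that the tether should place the nitrogen well for the closure. The forecaster expected bromide to be a good, polarisable leaving group. The polar ring carbonyls and nearby carbon-hydrogen bonds might also give the departing bromide some electrostatic stabilisation, the forecaster thought. Against this, the branched ring carbon and the second chain on the nitrogen were thought to raise the barrier somewhat. It judged the nitrogen less basic than that of a simple tertiary amine, since the attached carbon bears a nitrogen and sits beside carbonyl groups. The ring was thought to keep the attack angle a little short of linear. The forecaster concluded with one figure for the free energy barrier. It expected C3-Br9 to be stretched and N2-C3 to be fairly short, reflecting the late, charge-separated character it pictured in the gas phase.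

OrbMol v2 (a neural network potential) supplied the energies and geometries. On energies, gas-phase free energy (low modes after Grimme, at 298 K and 1 atm) is meant, counted from the starting minimum. The energy balance of the step is a -1.2 kcal/mol reaction energy from one end of the path to the other, where the products lie together as an ion pair. For the climb, the computation gives a barrier of 26.7 kcal/mol. The blind forecast of 25.0 kcal/mol for the barrier proved 1.7 kcal/mol too low. A single starting conformer stands behind the barrier.

The carbon-bromine bond comes next. The optimised reactant has C3-Br9 measuring 1.95 Å at the reactant end of the path, and the saddle point has C3-Br9 at 2.53 Å in the transition state. The guess of 2.55 Å for C3-Br9 lay 0.02 Å too long. Bond orders are Wiberg's, computed with GFN2-xTB. The saddle point carries a C3-Br9 bond order of 0.55 at the saddle point and an N2-C3 bond order of 0.32. Now the new bond: the product has an N2-C3 distance of 1.52 Å at the product end of the path, and the saddle point has N2-C3 measuring 2.05 Å at the transition state. The guess of 2.05 Å for N2-C3 came out right to the printed digit. The potential approximates ωB97M-V/def2-TZVPD.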